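I start with the bonds in `CCC(=O)/[C:5](C)=[S+:8]/[O-:4].FC(F)(F)[C:3]#[C:9]C(F)(F)F>>CCC(=O)[C@:5]1(C)[S:8][O:4][C:9](C(F)(F)F)=[C:3]1C(F)(F)F`: C5-C3 and O4-C9 have to form, and none has to break as drawn. C5-S8 drops to a single bond. C3-C9 is a triple bond on the left and a double bond on the right. S8 and O4 stay linked. C5 carries a methyl group and a propanoyl group, and C3 and C9 each carry a trifluoromethyl group. C5, S8, O4, C9 and C3 close a five-membered ring in the product.

As drawn, from left to right, this step is a 1,3-dipolar cycloaddition of a sulfine (a thiocarbonyl oxide) to an alkyne. This sulfine has two forms, and this step starts from the one with the larger group on carbon across from the oxygen; its barrier and reaction energy count from that form alone.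

Now the saddle point. I take its structure at B3LYP-D3(BJ)/def2-SVP, where it and the minima on both sides were optimised. There the reacting atoms form a ring of five atoms. The shape is s-cis: the oxygen of the non-reacting carbonyl group on C5 stands on the same side of its bond to C5 as the double bond C5-S8.

My questions are plain. How high is the barrier of this step? What is the energy of the whole reaction? How far do those two numbers differ from level to level on these same structures? Each other level is a single point on them. I go through them in turn: PBE0-D3(BJ)/def2-SVP, then ωB97X-D/def2-SVP, then ωB97M-V/def2-TZVP.

What follows is electronic energy at B3LYP-D3(BJ)/def2-SVP in the gas phase, with each barrier counted from the separated molecules, wherever nothing else is named. For the climb, I start from a barrier that comes to 7.4 kcal/mol in electronic energy above the separated molecules at B3LYP-D3(BJ)/def2-SVP in the gas phase. For the whole step, I write down a reaction energy of -67.3 kcal/mol in electronic energy between the separate, relaxed molecules of the two sides at B3LYP-D3(BJ)/def2-SVP in the gas phase.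

On to the first single point. Here I land on a barrier that comes to 7.3 kcal/mol in electronic energy above the separated molecules at PBE0-D3(BJ)/def2-SVP//B3LYP-D3(BJ)/def2-SVP in the gas phase. The whole step shows a reaction energy of -74.4 kcal/mol in electronic energy between the separate, relaxed molecules of the two sides at PBE0-D3(BJ)/def2-SVP//B3LYP-D3(BJ)/def2-SVP in the gas phase. Set against B3LYP-D3(BJ)/def2-SVP, PBE0-D3(BJ)/def2-SVP//B3LYP-D3(BJ)/def2-SVP moves the barrier, counted from the separated molecules, by 0.1 kcal/mol: the two values count as about the same; both barriers are in electronic energy in the gas phase.

I commit to the second one now. The calculation gives a barrier that comes to 11.2 kcal/mol in electronic energy above the separated molecules at ωB97X-D/def2-SVP//B3LYP-D3(BJ)/def2-SVP in the gas phase. For the whole step, I note a reaction energy of -73.2 kcal/mol in electronic energy between the separate, relaxed molecules of the two sides at ωB97X-D/def2-SVP//B3LYP-D3(BJ)/def2-SVP in the gas phase. Set against B3LYP-D3(BJ)/def2-SVP, ωB97X-D/def2-SVP//B3LYP-D3(BJ)/def2-SVP raises the barrier, counted from the separated molecules, by 3.8 kcal/mol; both barriers are in electronic energy in the gas phase.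

One level remains. For the climb, I now have a barrier that comes to 18.0 kcal/mol in electronic energy above the separated molecules at ωB97M-V/def2-TZVP//B3LYP-D3(BJ)/def2-SVP in the gas phase. The whole step stands at a reaction energy of -56.8 kcal/mol in electronic energy between the separate, relaxed molecules of the two sides at ωB97M-V/def2-TZVP//B3LYP-D3(BJ)/def2-SVP in the gas phase. Set against B3LYP-D3(BJ)/def2-SVP, ωB97M-V/def2-TZVP//B3LYP-D3(BJ)/def2-SVP raises the barrier, counted from the separated molecules, by 10.6 kcal/mol; both barriers are in electronic energy in the gas phase.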